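Picture yourself handed two drawings and nothing else. The forecaster thought at once of a hydrogen hopping between neighbours. Let us see what it was looking at. The reactant is `C#C[C@@H]1[CH2:8][N:9]1C`, a three-membered ring of one nitrogen and two carbons. N9 carries a methyl group, C8 is the ring methylene carbon, and the other ring carbon carries the ethynyl group. The product is `C#C[C@@H]1[CH-][NH+]1C`, drawn with a positive formal charge on nitrogen and a negative one on the carbon beside it. With labels the whole step is `C#C[C@H]1[N:9](C)[CH2:8]1>>C#C[C@H]1[NH+:9](C)[CH-:8]1`.

Which bonds change? Only two. C8-H8 breaks. N9-H8 forms. C8 and N9 are directly bonded in the ring, so the three reacting atoms close a ring of three at the transition state. The ethynyl group sits on the ring carbon that takes no part.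

Now the reasoning from the drawings alone. The forecaster reasoned that a product with separated charges would lie high above the reactant. It reasoned that nothing in the medium or in the framework could spread those charges. The ethynyl group was expected to give the carbanion no direct help, since the forecaster pictured it on the other ring carbon. A second cost was expected from the geometry of the shift. The forecaster argued that the hydrogen would have to bridge two atoms that are already bonded, and that overlap in so tight an arrangement should be poor. From these two costs the forecaster inferred a barrier of great height.

What would the saddle point look like? The forecaster held that a costly step should have a transition state that looks like the product. The bond from carbon to hydrogen was expected to be largely broken, and the bond from nitrogen to hydrogen was expected to be largely made. The forecaster assumed that the two distances would come out close to each other, because it pictured the bridged atoms as close neighbours.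

Now turn to the calculation, and begin with the geometry. You start with C8-H8 at 1.09 Å at the reactant end of the path. At the far side the calculation gives N9-H8 at 1.02 Å at the product end of the path. Between them the saddle point shows lengths of 1.15 Å for N9-H8 and 1.41 Å for C8-H8 at the transition state. It carries a single imaginary frequency of 1101i cm-1. What moves in that mode? In the calculation, of the stretching of the two forming and breaking bonds in the imaginary mode, C8-H8 makes up 66%. On the course of the path, the path runs in one stage.

How far have the bonds changed at the top? A convention is needed here: the charges are IAO charges and the bond orders are of Wiberg's kind, in the IAO basis, at B3LYP-D3(BJ)/def2-SVP. The calculation then gives an N9-H8 bond order of 0.54 at the transition state and a C8-H8 bond order of 0.35. Averaged, the two forming and breaking bonds have made 62% of their change in bond order on average. The calculation also gives a synchronicity of 0.98 at the transition state.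

Where does the charge go? The calculation starts with C8 with a charge of -0.15 e at the reactant end of the path and H8 with a charge of 0.15 e. At the top it gives C8 with a charge of -0.36 e at the transition state and H8 with a charge of 0.28 e.

Only now do you need energies, and a word on how they are counted: what follows is electronic energy at ωB97M-V/def2-TZVP on geometries from B3LYP-D3(BJ)/def2-SVP in the gas phase wherever nothing else is named, with each barrier counted from the minimum at the reactant end of the path. The calculation gives a 68.5 kcal/mol barrier in electronic energy above the minimum at the reactant end of the path at ωB97M-V/def2-TZVP//B3LYP-D3(BJ)/def2-SVP in the gas phase. For the step from end to end it gives a reaction energy of 50.0 kcal/mol in electronic energy between the minima at the two ends of the path at ωB97M-V/def2-TZVP//B3LYP-D3(BJ)/def2-SVP in the gas phase.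

That leaves the guesses, one at a time. On the height of the climb: the blind forecast of 68.0 kcal/mol for the barrier in electronic energy above the minimum at the reactant end of the path at ωB97M-V/def2-TZVP//B3LYP-D3(BJ)/def2-SVP in the gas phase came out 0.5 kcal/mol too low, which counts as a hit. On the new bond to nitrogen: the blind forecast of 1.28 Å for N9-H8 at the transition state came out 0.13 Å too long, which counts as a hit. On the bond that carbon gives up: the forecast of 1.38 Å for C8-H8 came out 0.03 Å too short, which counts as a hit. On the place of the saddle point along the path: the blind forecast that the transition state would be late holds: this is a late transition state.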